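What can be read off the drawing before any number is asked for? The reactant is `CN(C)[C:7]([O:2][C@@H:9](C#N)[CH:6]=[CH2:3])=[CH2:4]`. C7 carries a dimethylamino group, the oxygen O2 and the terminal methylene C4. O2 is joined to C9, which bears a cyano group and the vinyl unit made of C6 and C3. The product is `CN(C)[C:7](=[O:2])[CH2:4][CH2:3]/[CH:6]=[CH:9]/C#N`, a dimethylamide with a cyano group on its new alkene. Comparing the two drawings, C4-C3 forms and O2-C9 breaks. C7-O2 rises to a double bond and C9-C6 rises to a double bond. C4-C7 drops to a single bond and C6-C3 drops to a single bond. The reacting atoms form a ring of six atoms at the transition state, and its shape is a chair.

What would one expect from these structures alone? The forecaster reasoned that the dimethylamino group on C7 should push electron density toward the forming carbonyl and should make the loss of O2-C9 easy. It reasoned that this would bring the barrier below that of a plain allyl vinyl ether, and that O2-C9 would stretch before C4-C3 forms. The forecaster thought the cyano group on C9 would work against positive character there, but that it would also stabilise the product through conjugation with the new double bond. Weighing the two groups, the forecaster expected a barrier of middling height, a transition state near the middle of the path, and a single stage with no intermediate.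

What has to be fixed before a number means anything? Two conventions. For the energies: unless something else is named, an energy here is an electronic energy at B3LYP-D3(BJ)/def2-SVP in the gas phase, and a barrier is counted from the minimum at the reactant end of the path. For the bonds: bond orders are Wiberg bond orders in the IAO basis.

How many stages does the path have? The blind forecast that the path would run in one stage holds: the path has a single stage.

Where does the top of the path lie, and where do the two ends of the six-membered array stand there? In the calculation, at 34% of the stretch of the path in which the bonds change the electronic energy at B3LYP-D3(BJ)/def2-SVP in the gas phase is 15.2 kcal/mol above the minimum at the reactant end of the path, with C4-C3 at 2.50 Å (bond order 0.25), O2-C9 at 1.84 Å (0.49). On the place of the saddle point, the blind forecast that the transition state would be central does not hold: judged by how far the bond changes have come, the transition state is early.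

How high is that top? The path's own value is a barrier of 15.2 kcal/mol in electronic energy above the minimum at the reactant end of the path at B3LYP-D3(BJ)/def2-SVP in the gas phase. On the same geometries a second treatment gives a barrier of 21.6 kcal/mol in electronic energy above the minimum at the reactant end of the path at ωB97M-V/def2-TZVP//B3LYP-D3(BJ)/def2-SVP in the gas phase. As for the height, the blind forecast of 25.0 kcal/mol for the barrier in electronic energy above the minimum at the reactant end of the path at B3LYP-D3(BJ)/def2-SVP in the gas phase came out 9.8 kcal/mol too high.

Which of the two bonds is further on at the saddle point? The computed bond orders say that at the transition state, O2-C9 is further along than C4-C3. Where along the stretch does each reach its midpoint? O2-C9 is half changed at 36% of the stretch of the path in which the bonds change, and C4-C3 is half changed at 53% of that stretch. Turning to the sequence over the whole path: the blind forecast that O2-C9 would change before C4-C3 along the path has the numbers leaning in its favour: they put O2-C9 ahead, though not by enough on every measure for a firm call.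

What remains to look at is the product side, where the question is how close C4 and C3 have come and what is left between O2 and C9. There, at 76% of the stretch of the path in which the bonds change the electronic energy at B3LYP-D3(BJ)/def2-SVP in the gas phase is 5.1 kcal/mol below the minimum at the reactant end of the path, with C4-C3 at 2.00 Å (bond order 0.75), O2-C9 at 2.24 Å (0.09).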